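The reactant `c1cc([C@@H:4]([F:9])[CH2:2][SiH3:5])ccn1` carries the fluorine atom F9 on C4, and the same carbon also bears a pyridine ring and one hydrogen. Its neighbour C2 is a methylene carbon that carries the silyl group through Si5. Fluorine and silicon therefore sit on adjacent carbons. The reaction as drawn is `c1cc([C@@H:4]([F:9])[CH2:2][SiH3:5])ccn1>>[F:9][SiH3:5].c1cc([CH:4]=[CH2:2])ccn1`. As drawn, from left to right, this step is a four-centre beta-elimination of a 2-substituted ethylsilane. Reading the two sides against each other, Si5-F9 forms, Si5-C2 breaks and C4-F9 breaks, so one bond forms and two bonds break. C2-C4 rises to a double bond. The silicon leaves with the fluorine as `F[SiH3]`, while the two carbons stay in `[CH2:2]=[CH:4]c1ccncc1`, with the pyridine ring still attached to C4.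

The drawing carries no energy, and several questions stay open. How high does the saddle point of this change lie? From which point is that height counted? How does the number move with the level of theory and with the medium? Where does the step end?

An energy needs a convention first: energies are given in electronic energy at ωB97M-V/def2-TZVP//B3LYP-D3(BJ)/def2-SVP in the gas phase, unless something else is named, and a barrier is counted from the reactant at its lowest located minimum. The calculation assigns this step a 31.5 kcal/mol barrier in electronic energy above the reactant at its lowest located minimum at ωB97M-V/def2-TZVP//B3LYP-D3(BJ)/def2-SVP in the gas phase. The minimum at the reactant end of the path is a starting point of its own, and from it the saddle point stands at a 31.5 kcal/mol barrier in electronic energy above the minimum at the reactant end of the path at ωB97M-V/def2-TZVP//B3LYP-D3(BJ)/def2-SVP in the gas phase.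

Now the geometries stay as they are and only the level of theory is exchanged. With the saddle point and the minima on both sides kept as optimised at B3LYP-D3(BJ)/def2-SVP, the barrier in electronic energy above the reactant at its lowest located minimum in the gas phase comes to 33.5 kcal/mol at B3LYP-D3(BJ)/def2-SVP, 31.9 kcal/mol at B3LYP-D3(BJ)/6-31G(d), 35.0 kcal/mol at M06-2X/def2-TZVP, 31.4 kcal/mol at PBE0-D3(BJ)/def2-TZVP and 31.5 kcal/mol at ωB97M-V/def2-TZVP. Each of these can be set against the level of the geometry itself. With the functional kept and the basis set exchanged, in electronic energy in the gas phase, the change from B3LYP-D3(BJ)/def2-SVP to B3LYP-D3(BJ)/6-31G(d)//B3LYP-D3(BJ)/def2-SVP lowers the barrier, counted from the reactant at its lowest located minimum, by 1.6 kcal/mol. With functional and basis set both exchanged, in electronic energy in the gas phase, the change from B3LYP-D3(BJ)/def2-SVP to M06-2X/def2-TZVP//B3LYP-D3(BJ)/def2-SVP raises the barrier, counted from the reactant at its lowest located minimum, by 1.5 kcal/mol, and in electronic energy in the gas phase, the change from B3LYP-D3(BJ)/def2-SVP to PBE0-D3(BJ)/def2-TZVP//B3LYP-D3(BJ)/def2-SVP lowers the barrier, counted from the reactant at its lowest located minimum, by 2.1 kcal/mol.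

The medium is the last thing to vary, with two continuum models for each of two solvents. For the first solvent, going from the gas phase to a conductor-like polarizable continuum model of acetonitrile at B3LYP-D3(BJ)/def2-SVP, in electronic energy, lowers the barrier, counted from the reactant at its lowest located minimum, by 2.7 kcal/mol, and going from the gas phase to the SMD (solvation model based on density) continuum model of acetonitrile at B3LYP-D3(BJ)/def2-SVP, in electronic energy, lowers the barrier, counted from the reactant at its lowest located minimum, by 3.2 kcal/mol. For the second solvent, going from the gas phase to a conductor-like polarizable continuum model of toluene at B3LYP-D3(BJ)/def2-SVP, in electronic energy, lowers the barrier, counted from the reactant at its lowest located minimum, by 1.5 kcal/mol, and going from the gas phase to the SMD (solvation model based on density) continuum model of toluene at B3LYP-D3(BJ)/def2-SVP, in electronic energy, lowers the barrier, counted from the reactant at its lowest located minimum, by 1.5 kcal/mol.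

That leaves the far end of the path. The step shows a reaction energy in electronic energy between the minima at the two ends of the path at B3LYP-D3(BJ)/def2-SVP in the gas phase that comes to -15.3 kcal/mol. It also shows a reaction energy in electronic energy between the minima at the two ends of the path at ωB97M-V/def2-TZVP//B3LYP-D3(BJ)/def2-SVP in the gas phase that comes to -18.4 kcal/mol.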